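`[CH:7]#[N+:6][S-:5].CC(=O)O[C:1]1=[CH:9]CCC1`

The bonds to be made and broken among C7, N6, S5, C1 and C9 are those of the reaction `[CH:7]#[N+:6][S-:5].CC(=O)O[C:1]1=[CH:9]CCC1>>CC(=O)O[C@:1]12CCC[C@H:9]1[S:5][N:6]=[CH:7]2`. The step drawn here, read from left to right, is a 1,3-dipolar cycloaddition of a nitrile sulfide to an alkene. On the left stands the nitrile sulfide, a chain of three atoms: C7 carries one hydrogen and is triply bonded to N6, which bears the formal positive charge, and N6 is singly bonded to S5, which bears the formal negative charge. Its partner is an acetate ester of a cyclopentene ring: the ester oxygen stands on C1, C1 is double-bonded to C9, and C9 carries one hydrogen. On the right stands one molecule with two five-membered rings that share C1 and C9; the new ring runs through C1, C7, N6, S5 and C9. Two new bonds form: C7-C1 and S5-C9. No bond is broken outright. C1-C9 drops to a single bond. C7-N6, drawn triple on the left, is drawn double on the right, and the product has no formal charges. C1 carries the ester oxygen, C7, C9 and a ring methylene carbon. C9 carries S5, C1, a ring methylene carbon and its hydrogen. Both C1 and C9 are drawn as stereocentres. By reaction energy is meant the difference between the separate, relaxed molecules of the two sides; the comparison is of electronic energies in the gas phase; both levels are run on one set of geometries, from B3LYP-D3(BJ)/def2-SVP. At M06-2X/def2-TZVP this step's reaction energy is -49.8 kcal/mol; at ωB97M-V/def2-TZVP it is -55.7 kcal/mol, a shift of -5.9 kcal/mol. In this class, with 792 steps counted, the shift has a median of -6.0 kcal/mol, eight of ten from -6.6 kcal/mol to -5.3 kcal/mol; this step is among those counted and lies inside that span. As to a further step of the class, take 6.0 kcal/mol off its reaction energy at M06-2X/def2-TZVP to estimate the one at ωB97M-V/def2-TZVP, with a margin of 0.7 kcal/mol (how far the span above reaches from its median); the margin tells how well the one level can stand in for the other in this class, not how accurate either is. On this step: -49.8 kcal/mol less 6.0 kcal/mol gives -55.8 kcal/mol; the calculation at ωB97M-V/def2-TZVP has -55.7 kcal/mol, 0.1 kcal/mol away, inside the margin.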